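`c1c(-c2c3cc(OC)c(O)cc3nnc2)cn[c:1]([N:3]2[CH2:9][CH2:7][C:4]([CH2:6][CH2:8]2)([OH:2])[CH3:10])[cH:5]1`

I start with the rings. A benzene ring, with a methoxy and a hydroxyl on it, shares an edge with a ring holding a pair of adjacent nitrogens. A single bond joins that fused pair to a pyridine ring. Pyridine C1 is bonded to N3 of a saturated six-membered ring, and C4 of that ring carries a hydroxyl and a methyl. Here is the drawing: `c1c(-c2c3cc(OC)c(O)cc3nnc2)cn[c:1]([N:3]2[CH2:9][CH2:7][C:4]([CH2:6][CH2:8]2)([OH:2])[CH3:10])[cH:5]1` I trace the moving part: C9-C7-C4-C6-C8-N3, the saturated ring itself. No bond forms or breaks: this is a piperidine ring passing out of its chair. I take every number from one place. Coordinates and energies were obtained with a neural network potential named OrbMol v2.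

The forecaster began from the familiar cost of a saturated ring with one nitrogen leaving its chair for a twist-boat. It reasoned that conjugation of the lone pair on N3 into the electron-poor pyridine ring flattened that nitrogen, which eased the torsional strain and should trim both the barrier and the end energy a little. It judged that the aryl group stayed conjugated throughout, with its steric contact against the ring hydrogens on C8 and C9 little changed. It read C4 as the favourable case of the small group sitting axial, with little strain to relieve, though the geminal pair added some resistance at the eclipsed transition state. It also thought that O2 could lean across the ring in the end form and make a weak contact with N3, a poor acceptor that still offered some stabilisation. It therefore committed to a barrier just under the parent value and an end form somewhat above the start.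

Now the calculation. C10 on C4 is equatorial and O2 on C4 is axial in the starting chair. A chair with an axial group need not be the lower of the ring's two chairs. From the chair the ring passes to a boat-like form. I set my zero. Barriers count from the starting form, as gas-phase electronic energy, if nothing else is said. The path crosses a saddle point 6.1 kcal/mol above the start in electronic energy, and I also get a free energy barrier of 6.4 kcal/mol at 298 K (low modes treated after Grimme). The path was traced from a single initial conformer. The guess of 9.5 kcal/mol for the barrier in electronic energy proved 3.4 kcal/mol too high.

I turn to the end form. The second minimum sits 3.6 kcal/mol above the first in electronic energy. For the end minus the start in electronic energy the guess stood at 4.5 kcal/mol, 0.9 kcal/mol too high. The free energy of the step at 298 K comes to 3.4 kcal/mol. I also read off a return barrier of 2.5 kcal/mol in electronic energy. I note the target behind my numbers. The potential approximates ωB97M-V in def2-TZVPD.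

I check N3 last. The angle sum at N3 is about 350° in the chair, 360° at the saddle and about 360° in the boat-like form. The departure from flat about C1-N3 is about 5° in the transition structure. The inverted chair lies beyond this step and was left out.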